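How high is the barrier of this step, and how much does that number depend on the level of theory?

Let us begin with the two molecules, `COC(=O)[N-:2][N+:1](C)=[CH2:9]` and `CN(C)[CH:3]=[CH2:8]`. In the first, N2 carries the methoxycarbonyl group and a negative formal charge, N1 carries a methyl group and a positive formal charge, and C9 is a methylene end doubly bonded to N1. In the second, C3 carries the dimethylamino group and C8 is a methylene end. The step as drawn is `COC(=O)[N-:2][N+:1](C)=[CH2:9].CN(C)[CH:3]=[CH2:8]>>COC(=O)[N:2]1[N:1](C)[CH2:9][C@@H:3](N(C)C)[CH2:8]1`. Two bonds form, C9-C3 and N2-C8, and a five-membered ring closes. C9-N1 drops to a single bond, and C3-C8 drops to a single bond. As drawn, from left to right, this step is a 1,3-dipolar cycloaddition of an azomethine imine to an alkene.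

The endo saddle point and the minima on both sides were optimised at B3LYP-D3(BJ)/def2-SVP for the gas phase. Every other level below is a single point on those geometries.

So how high does the saddle point stand above the separated molecules? How much energy does the whole step give off? And how far do these two numbers differ from level to level?

Barriers are counted from the separated molecules; unless something else is named they are given in electronic energy, in the gas phase, at B3LYP-D3(BJ)/def2-SVP. Our reference for the climb is a barrier of 8.4 kcal/mol in electronic energy above the separated molecules at B3LYP-D3(BJ)/def2-SVP in the gas phase. The step as a whole carries a reaction energy in electronic energy between the separate, relaxed molecules of the two sides at B3LYP-D3(BJ)/def2-SVP in the gas phase that comes to -42.5 kcal/mol.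

Now take the levels that share the basis set of that reference, one functional after another. The first single point yields a barrier of 17.9 kcal/mol in electronic energy above the separated molecules at B3LYP/def2-SVP//B3LYP-D3(BJ)/def2-SVP in the gas phase. Its companion for the whole step is a reaction energy in electronic energy between the separate, relaxed molecules of the two sides at B3LYP/def2-SVP//B3LYP-D3(BJ)/def2-SVP in the gas phase that comes to -33.1 kcal/mol. Going from B3LYP-D3(BJ)/def2-SVP to B3LYP/def2-SVP//B3LYP-D3(BJ)/def2-SVP, in electronic energy in the gas phase, raises the barrier, counted from the separated molecules, by 9.5 kcal/mol.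

The next functional brings a barrier of 10.7 kcal/mol in electronic energy above the separated molecules at ωB97X-D/def2-SVP//B3LYP-D3(BJ)/def2-SVP in the gas phase. For the whole step we have a reaction energy in electronic energy between the separate, relaxed molecules of the two sides at ωB97X-D/def2-SVP//B3LYP-D3(BJ)/def2-SVP in the gas phase that comes to -51.7 kcal/mol. Going from B3LYP-D3(BJ)/def2-SVP to ωB97X-D/def2-SVP//B3LYP-D3(BJ)/def2-SVP, in electronic energy in the gas phase, raises the barrier, counted from the separated molecules, by 2.3 kcal/mol.

Now let the basis set change as well, keeping that functional. The calculation then gives a barrier of 13.6 kcal/mol in electronic energy above the separated molecules at ωB97X-D/6-311+G(d,p)//B3LYP-D3(BJ)/def2-SVP in the gas phase. The whole step comes with a reaction energy in electronic energy between the separate, relaxed molecules of the two sides at ωB97X-D/6-311+G(d,p)//B3LYP-D3(BJ)/def2-SVP in the gas phase that comes to -45.9 kcal/mol. Going from B3LYP-D3(BJ)/def2-SVP to ωB97X-D/6-311+G(d,p)//B3LYP-D3(BJ)/def2-SVP, in electronic energy in the gas phase, raises the barrier, counted from the separated molecules, by 5.2 kcal/mol.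

One level remains, with a functional and a basis set of its own. There we find a barrier of 11.8 kcal/mol in electronic energy above the separated molecules at PBE0-D3(BJ)/def2-TZVP//B3LYP-D3(BJ)/def2-SVP in the gas phase. Beside it stands a reaction energy in electronic energy between the separate, relaxed molecules of the two sides at PBE0-D3(BJ)/def2-TZVP//B3LYP-D3(BJ)/def2-SVP in the gas phase that comes to -43.6 kcal/mol. Going from B3LYP-D3(BJ)/def2-SVP to PBE0-D3(BJ)/def2-TZVP//B3LYP-D3(BJ)/def2-SVP, in electronic energy in the gas phase, raises the barrier, counted from the separated molecules, by 3.4 kcal/mol.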